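The problem as it is set: for the rearrangement `C/[CH:8]=[C:6](/O)[C:9](=O)[C:3](=O)O>>C[CH:8]([C:3](=O)O)[C:6](O)=[C:9]=O`, how high is the barrier, and where does the transition state stand between the two sides? The answer is wanted in one convention: barriers are counted from the reactant as the data set optimised it on its own; unless something else is named they are given in electronic energy, in the gas phase, at B3LYP-D3/TZVP. The saddle point and the energies, at B3LYP-D3/TZVP, come from the RGD1 data set, which assigned the saddle point to this reaction with a trained classifier and reports no path followed from it at a DFT level; ours, on the data set's geometries, are the bond orders and charges, at B3LYP-D3(BJ)/def2-SVP.

The solution begins with the drawn structures. In the reactant the carboxylic acid carbon C3 is bonded to the ketone carbon C9, which is bonded to the hydroxyl-bearing carbon C6, which in turn is doubly bonded to C8, the carbon that bears the methyl group. In the product C3 is bonded to C8, and C9 has become the central carbon of a ketene. Four bonds change between the two pictures. C3-C8 forms. C3-C9 breaks. C9-C6 rises to a double bond. C6-C8 drops to a single bond. The atoms C3, C9, C6 and C8 make up a ring of four atoms at the saddle point, and the whole carboxyl group changes its place of attachment within that ring.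

What would one expect of such a step from the structures alone? The forecaster reasoned that a carbon group shifting within a four-membered ring could keep good overlap with neither terminus. It thought that the oxygen-bearing groups on C6 and C3 would offer nothing to stabilise the transition state. The forecaster judged the ketene product to be above the reactant in energy, and it reasoned that this should push the barrier up. The barrier was therefore expected to be high. On the geometry, the forecaster pictured both partial bonds as long. It reasoned that the breaking bond should be the shorter of the two because the product was thought to lie above the reactant, but this runs the Hammond postulate backwards: by that rule an uphill step favours a later transition state, with a longer breaking bond.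

The question of the height comes next. For this rearrangement the calculation gives a 68.7 kcal/mol barrier in electronic energy at B3LYP-D3/TZVP in the gas phase (above the reactant as the data set optimised it on its own). On the barrier: the blind forecast of 52.0 kcal/mol for the barrier in electronic energy at B3LYP-D3/TZVP in the gas phase (above the reactant as the data set optimised it on its own) came out 16.7 kcal/mol too low. The two sides are set against each other by a reaction energy in electronic energy at B3LYP-D3/TZVP in the gas phase (between the molecules of the two sides, each as the data set optimised it on its own) that comes to 4.3 kcal/mol. For the way back the calculation gives a 64.3 kcal/mol reverse barrier in electronic energy at B3LYP-D3/TZVP in the gas phase (above the product as the data set optimised it on its own).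

The geometry of the four-membered ring is the second question. The calculation places C3-C8 at 1.99 Å and C3-C9 at 1.94 Å at the transition state. On the forming bond: the forecast of 2.15 Å for C3-C8 came out 0.16 Å too long. On the breaking bond: the forecast of 2.02 Å for C3-C9 came out 0.08 Å too long, which counts as a hit.

The last question is how far the bonding has changed at the saddle point, and this needs a definition: by bond order is meant the Wiberg bond order in the IAO basis, by charge the IAO charge, at B3LYP-D3(BJ)/def2-SVP on the data set's geometries. The migrating carbon is tied to both termini, with a bond order of 0.45 for C3-C8 at the transition state and a bond order of 0.43 for C3-C9. The two bonds of the three-carbon unit show a bond order of 1.30 for C9-C6 and a bond order of 1.23 for C6-C8. On the share of the change: C3-C8 stands at 47% of its change in bond order, and C3-C9 stands at 52% of its change in bond order. On the average of these: the two forming and breaking bonds have made 50% of their change in bond order on average. As to its position, this is a central transition state.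

Answer: a barrier of 68.7 kcal/mol in electronic energy at B3LYP-D3/TZVP in the gas phase (above the reactant as the data set optimised it on its own); a central transition state.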